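Every bond survives the step, and start and end carry the same drawing in both molecules. Compound P, `[cH:3]1[c:5](-[n:9]2[c:7](nn[c:6]2[CH3:4])[S:2]CC(=O)Nc2ccc(cc2Cl)S(N)(=O)=O)[c:1]2c(cc1OC)cccn2`, joins a triazole ring through N9 to C5 of a quinoline bearing a methoxy group, and compound Q, `[cH:18]1cccc2[c:15]1[c:13](-[n:16]1[c:17]3c(ccc[n:14]3)n[c:12]1[S:19]C(C(O)=O)(C)C)[cH:11]cc2C1CC1`, joins an imidazopyridine through N16 to C13 of a naphthalene bearing a cyclopropyl ring. Both energies and geometries rest on the neural network potential OrbMol v2. Both axes run from a ring nitrogen of an azole to a carbon of a fused aromatic system, and both azoles carry a thioether sulfur on a carbon beside that nitrogen. In each the step is a biaryl-type turn through the plane. They part at the remaining flanks: the triazole of compound P stands alone as a ring, whereas the azole of compound Q shares C17 with a pyridine ring, and a quinoline nitrogen sits beside C1 in compound P, where C15 of compound Q leads to a carbon bearing H18. Each sulfur also carries a chain: in compound P a methylene leads to an amide whose nitrogen holds a chlorinated aryl ring with a sulfonamide, and in compound Q a carbon holds two methyl groups and a carboxylic acid.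

Next to the axis of compound P, C7 bears a sulfur substituent, C6 bears a methyl group, C3 bears a hydrogen and C1 belongs to a fused ring. At the transition state C6 of compound P faces C3 and C7 faces C1. Barriers start from the starting form, in gas-phase electronic energy. The turn passes through a saddle point 21.6 kcal/mol above the start for compound P. One starting conformer of each molecule was followed. The angle between the two ring planes of compound P reads 3° at the saddle, against about 80° before the turn and about 70° after the turn. On the edge where C6 of compound P faces C3, the closest contact at the saddle point is H4···H3 at 1.91 Å. C7-S2 of compound P turns as well on the way. The step of compound P ends 2.9 kcal/mol above its start. The potential approximates ωB97M-V with def2-TZVPD.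

The second case follows the same order. Next to the axis of compound Q, C12 bears a sulfur substituent, C17 belongs to a fused ring, C15 belongs to a fused ring and C11 bears a hydrogen. Going through the plane brings C12 of compound Q past C11 and C17 past C15. The route runs through a climb of 28.0 kcal/mol to the saddle point for compound Q. The twist about N16-C13 of compound Q moves from about 75° through 5° in the transition structure to about 75°. The torsion angle C12-N16-C13-C15 of compound Q measures -173° at the transition state. Where C12 of compound Q passes C11, S19···H11 closes to 2.16 Å at the transition state. At the transition state, where C17 of compound Q meets C15, N14···H18 is down to 2.09 Å. The angle C12-N16-C13 of compound Q reads 125° at the transition state, against 127° before the turn and 127° after the turn. End minus start of compound Q is 0.5 kcal/mol, too little to call one the lower. Each molecule has one located saddle point here, and more may exist. N16-C13 of compound Q is 1.43 Å before the turn, 1.45 Å at the saddle and 1.43 Å after the turn. From compound P to compound Q the barrier goes up by 6.4 kcal/mol. The chains on sulfur, the methoxy group, the cyclopropyl ring and the sulfonamide all lie away from the turning bond. These molecules differ in more than the groups next to the axis.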